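Starting from `[NH:7]=[CH2:1].N#C[C:4](=O)[OH:3]>>N#C[C:4](=O)[NH:7][CH2:1][OH:3]`, N7-C4 forms, C1-O3 forms, C4-O3 breaks and C1-N7 drops to a single bond. A carbon-nitrogen bond forms, a carbon-oxygen bond forms, a carbon-oxygen bond breaks and a carbon-nitrogen double bond becomes a single bond: this step and the other members of its class, steps that start from two molecules, taken from a public data set and computed anew, share this pattern of bonds. For the class it counts which bonds change and which of them share an atom, nothing else in the molecules; no member has more than 10 non-hydrogen atoms. One partner, `[CH2:1]=[NH:7]`, is methanimine: C1 is a methylene carbon with two hydrogens, joined by a double bond to N7, and N7 carries one hydrogen. The other, `N#C[C:4](=O)[OH:3]`, is cyanoformic acid: C4 is a carbonyl carbon that holds the carbonyl oxygen, a cyano group and the hydroxyl oxygen O3, and O3 carries one hydrogen. The imine nitrogen attaches to the carbonyl carbon, and O3 passes from C4 to the methylene carbon. At the saddle point the reacting atoms C1, N7, C4 and O3 form a ring of four atoms. The product, `N#C[C:4](=O)[NH:7][CH2:1][OH:3]`, is an amide: C4 now bears N7 where it held O3, and N7 carries a hydroxymethyl group, made up of C1 with O3 and its hydrogen. Counted from the separated molecules: electronic energies, gas phase, geometries from B3LYP-D3(BJ)/def2-SVP throughout. +2.5 kcal/mol: by so much this step's barrier moves from B3LYP-D3(BJ)/def2-SVP, 41.2 kcal/mol, to ωB97M-V/def2-TZVP, 43.7 kcal/mol. The class's own record, 70 steps computed alike: a median move of +4.3 kcal/mol, eight of ten from +2.3 kcal/mol to +7.9 kcal/mol: this step lies inside that span. The barrier at ωB97M-V/def2-TZVP of a next step computed alike is estimated by its barrier at B3LYP-D3(BJ)/def2-SVP with the class's median added, give or take 3.6 kcal/mol: the sum lay that near in eight of ten or more of the steps counted. This step's own two misses: 2.5 kcal/mol with nothing added, 1.8 kcal/mol with the median added (45.5 kcal/mol against 43.7 kcal/mol); the second is within the allowance. The 70 steps counted include this step.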